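`FC(F)(F)O[C@@H:8]([C:9]#[CH:5])[O:3][CH:1]=[CH2:6]`

The bonds of this step change in a ring of six reacting atoms at the saddle point: C1, O3, C8, C9, C5 and C6. The reaction as drawn is `FC(F)(F)O[C@@H:8]([C:9]#[CH:5])[O:3][CH:1]=[CH2:6]>>FC(F)(F)O[CH:8]=[C:9]=[CH:5][CH2:6][CH:1]=[O:3]`. The step drawn here, read from left to right, is a propargyl Claisen-type [3,3]-sigmatropic rearrangement to an allene.

What is the reactant? It is an open-chain molecule with one carbon, C8, at its centre. C8 is a stereocentre with four different partners: one hydrogen, the oxygen of the trifluoromethoxy group, O3 and C9. That trifluoromethoxy oxygen stands outside the reacting atoms, bonded directly to C8, and the three fluorines sit on the carbon beyond it.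

What hangs on the two arms of C8? Through O3, C8 carries a vinyl group: O3 is bonded to C1, which bears one hydrogen, and C1 is double-bonded to C6, a methylene end with two hydrogens. Through C9, C8 carries an ethynyl group: C9 bears no hydrogen and is triple-bonded to C5, a terminal carbon with one hydrogen. Read along the chain, the reacting atoms run C6, C1, O3, C8, C9, C5, with C6 and C5 at its two ends.

Which bonds are made and lost? The two ends of that chain join, and the new bond C6-C5 forms. At the centre of the chain, O3-C8 breaks. One bond forms and one breaks, and the chain of reacting atoms is cut at O3 and C8 while its ends are tied.

What happens to the other bonds of the ring? On the vinyl side, C1-O3 rises to a double bond and C6-C1 drops to a single bond. On the ethynyl side, C8-C9 rises to a double bond and C9-C5 drops to a double bond. All four belong to the same step.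

What does the product look like? It is an open chain again, with new neighbours. C1 is an aldehyde carbon, bearing O3 and one hydrogen. C6 is a methylene group between C1 and C5. C5, C9 and C8 are the three carbons of the allene: C5 and C8 bear one hydrogen each, and C9 bears none. The trifluoromethoxy group stays on C8 on both sides of the arrow.

A bond's progress is the share made of its change in Wiberg bond order from end to end of the path; the energies, electronic, in the gas phase, at B3LYP-D3(BJ)/def2-SVP, count from the minimum at the reactant end of the path. The step has a barrier of 25.9 kcal/mol and a reaction energy of -23.5 kcal/mol. The saddle point has C6-C5 at 2.12 Å (bond order 0.38) and O3-C8 at 1.73 Å (bond order 0.55).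

At the saddle point the two forming and breaking bonds have come 41% of their way on the mean; its class, 120 steps computed alike, has a median of 38%, with eight of ten from 32% to 41%: this step lies at the upper edge of that span, within a point of its end. Of these steps the half with a reaction energy of -24.9 kcal/mol or under has its saddle points at a median of 37%, the other half at 40%: in this class the bonds have come less far at the saddle points of the more downhill steps; this step is of the less downhill half. Three classes, computed alike and ordered by their median reaction energies, each with that median and, behind it, the median of how far the bonds have come at its saddle points: 57 steps of the kind a 1,3-dipolar cycloaddition of an azomethine imine to an alkyne: -58.7 kcal/mol, 24%; this step's own class, 120 steps: -24.9 kcal/mol, 38%; 210 steps of the kind an electrocyclic ring opening of a cyclobutene: -9.5 kcal/mol, 45%. A next step of this step's class has 6 points to allow for around the class's median: eight of ten or more of its steps keep within that; less far the more downhill that next step is.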